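What could the forecaster see, and what not? It had the drawn structures, the list of changing bonds, the level and the medium. It had no number from the calculation. I start where it started.

The reactant is `C1COC([C:4]2=[CH:6][C@@H:1]3CC[C@H:7]2[C:8]3=[O:2])O1`. C8 is the carbonyl carbon. It carries O2 and bridges the carbons C1 and C7. On one side of the ring runs a chain of two methylene groups. On the other side runs the alkene C6-C4, and C4 bears the dioxolane ring. The products are `[O+:2]#[C-:8]` and `C1COC([C:4]2=[CH:7]CC[CH:1]=[CH:6]2)O1`. So I know what has to happen. C1-C8 breaks. C7-C8 breaks. C8 leaves with O2 as carbon monoxide, and C8-O2 rises to a triple bond. In the ring that stays, C1-C6 rises to a double bond, C4-C7 rises to a double bond, and C6-C4 drops to a single bond. A cyclohexadiene remains.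

Now the forecaster's line of thought. The forecaster pictured both bridge bonds stretching in one motion. It reasoned that the electrons left on the framework would spread over C1, C6, C4 and C7 along with the alkene. It expected this sharing, the opening of the bridge, the conjugated diene and the stable small molecule to keep the barrier under that of a plain homolysis of a carbon-carbon bond. The forecaster thought the dioxolane group on C4 would break the symmetry. It reasoned that stretching C1-C8 would put density on the C1-C6-C4 fragment, whose end C4 carries that group. So it expected C1-C8 to be the longer partial bond and C7-C8 the shorter one. As for position, the forecaster judged that the transition state would be central.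

That is the forecast. Now the geometry. I take the starting lengths as my reference: the optimised reactant has a C1-C8 distance of 1.55 Å at the reactant end of the path and a C7-C8 distance of 1.55 Å. Then the saddle point, one bond at a time. The stretched structure shows a C1-C8 distance of 2.12 Å at the transition state. For this bond, the forecast of 2.15 Å for C1-C8 is 0.03 Å longer than the calculated value and counts as a hit. Its partner comes next, with a C7-C8 distance of 2.07 Å. The forecast of 2.02 Å for C7-C8 is 0.05 Å shorter than the calculated value and counts as a hit.

How much bonding is left in the bridge? I need a convention here: charges are IAO charges and bond orders are Wiberg bond orders in the IAO basis, at B3LYP-D3(BJ)/def2-SVP. In these terms, the bond order of C1-C8 at the transition state, 0.39, and that of C7-C8, 0.41, are about the same. The ring answers with a bond order of 1.40 for C1-C6 at the transition state, a bond order of 1.35 for C4-C7 and a bond order of 1.39 for C6-C4. The carbonyl shows a bond order of 2.20 for C8-O2. I also check the charge on the leaving carbon: the calculation has C8 with a charge of 0.40 e at the reactant end of the path and C8 with a charge of 0.19 e at the transition state.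

How far along is all this? On average the two breaking bonds stand at 56% of their change in bond order. On where the saddle point lies: the blind forecast that the transition state would be central holds: this is a central transition state. Regarding the shape of the route, the path has a single stage, and along the path C1-C8 and C7-C8 change together.

Only the energies remain. One convention before any of them: what follows is electronic energy at ωB97M-V/def2-TZVP on geometries from B3LYP-D3(BJ)/def2-SVP in the gas phase wherever nothing else is named, with each barrier counted from the minimum at the reactant end of the path. I look at the end of the path and find a reaction energy in electronic energy between the minima at the two ends of the path at ωB97M-V/def2-TZVP//B3LYP-D3(BJ)/def2-SVP in the gas phase that comes to 5.7 kcal/mol. A continuum of toluene is worth one look: going from the gas phase to the SMD (solvation model based on density) continuum model of toluene at B3LYP-D3(BJ)/def2-SVP, in electronic energy, raises the barrier, counted from the reactant at its lowest located minimum, by 2.7 kcal/mol. Then the height of the saddle point across the functionals: with the saddle point and the minima on both sides kept as optimised at B3LYP-D3(BJ)/def2-SVP, the barrier in electronic energy above the minimum at the reactant end of the path in the gas phase comes to 32.2 kcal/mol at B3LYP-D3(BJ)/def2-SVP, 33.7 kcal/mol at M06-2X/def2-TZVP, 38.7 kcal/mol at ωB97X-D/6-311+G(d,p), 40.2 kcal/mol at ωB97X-D/def2-SVP and 36.6 kcal/mol at ωB97M-V/def2-TZVP. Set against that last figure, the blind forecast of 23.0 kcal/mol for the barrier in electronic energy above the minimum at the reactant end of the path at ωB97M-V/def2-TZVP//B3LYP-D3(BJ)/def2-SVP in the gas phase lies 13.6 kcal/mol under the calculated value.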